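Two reactions to keep side by side: `C[C:5]1(C)[CH:4]=[CH:8][CH:9]=[C:2](c2ccc(F)cc2)[S:1]1>>C[C:5](C)=[CH:4]/[CH:8]=[CH:9]\[C:2](c1ccc(F)cc1)=[S:1]` and `CCO[C:2]1=[CH:9][CH:8]=[CH:4][C:5](C)(C)[S:1]1>>CCO[C:2](/[CH:9]=[CH:8]\[CH:4]=[C:5](C)C)=[S:1]`.

The pair shown is made of two reactions of a single class: from left to right as drawn, a six-electron ring opening of a 2H-thiopyran, in which the bond from sulfur to the saturated ring carbon breaks, to an open-chain thiocarbonyl compound with a cis middle double bond each time.

Both members are built on the same six labelled atoms: S1, C2, C9, C8, C4 and C5. On the left-hand side of each reaction these atoms close a six-membered ring. Sulfur is bonded to C2 and to C5, C5 is the saturated ring carbon and carries two methyl groups, and the ring has two carbon-carbon double bonds, C4-C8 and C9-C2. On the right-hand side the ring is gone, and an open chain links S1 through C2, C9, C8 and C4 to C5.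

The bond changes are the same in both members. S1-C5 breaks, and no pair of atoms unbonded on the left-hand side is bonded on the right-hand side. S1-C2 rises to a double bond, C5-C4 rises to a double bond, and C8-C9 rises to a double bond. C4-C8 drops to a single bond, and C9-C2 drops to a single bond.

The one group that differs sits on C2. In the 4-fluorophenyl member it is a 4-fluorophenyl ring, attached through a ring carbon; in the ethoxy member it is an ethoxy group, attached through its oxygen. C2 is itself an atom whose bonds change, so on both sides the group stands directly on such an atom. On the left-hand side that atom is the ring carbon bonded to S1 and double-bonded to C9; on the right-hand side it is the thiocarbonyl carbon, double-bonded to S1 and singly bonded to C9. There the group stands at the opposite end of the carbon chain from C5.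

Neither the kind of energy nor the medium changes: each number is an electronic reaction energy in the gas phase; lower means more negative or less positive, and a lower member is named only where the two differ by more than 1.0 kcal/mol; for both members the reaction energy is taken between the reactant and the product, each at its lowest located minimum, right-hand side less left-hand side; the same structures, those optimised at B3LYP-D3(BJ)/def2-SVP, are used at both levels.

The 4-fluorophenyl member's reaction energy at B3LYP-D3(BJ)/def2-SVP amounts to 13.3 kcal/mol, the ethoxy member's to -1.3 kcal/mol: the ethoxy member is lower in reaction energy by 14.6 kcal/mol.

The 4-fluorophenyl member has a reaction energy of 13.1 kcal/mol at B3LYP-D3(BJ)/def2-TZVP, the ethoxy member one of -0.9 kcal/mol; the two differ by 14.0 kcal/mol, with the ethoxy member the lower.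

The difference, the ethoxy member's reaction energy less the 4-fluorophenyl member's, is what a formal exchange would cost or give: the ethoxy member's reaction forwards together with the 4-fluorophenyl member's backwards.

Between B3LYP-D3(BJ)/def2-SVP and B3LYP-D3(BJ)/def2-TZVP the shifts in reaction energy are -0.2 kcal/mol for the 4-fluorophenyl member, +0.4 kcal/mol for the ethoxy member; the difference between the two changes by 0.6 kcal/mol, from -14.6 kcal/mol to -14.0 kcal/mol.

Within the class (263 counted pairs from 242 reactions), signs aside, the median is 0.6 kcal/mol for a reaction energy's shift and 0.4 kcal/mol for a difference's change, and 0.7 kcal/mol bounds the change in eight pairs out of ten; ranking is possible at B3LYP-D3(BJ)/def2-SVP for 222 pairs: at B3LYP-D3(BJ)/def2-TZVP the ranking comes out the same in 216, opposite in none, too close to call in 6; this pair was itself counted.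

Looking ahead to the next pair of this class, the difference at B3LYP-D3(BJ)/def2-SVP is kept as the estimate at B3LYP-D3(BJ)/def2-TZVP, with 0.7 kcal/mol either way covering eight cases out of ten; the ranking is kept in 216 of 222 ranked pairs; for a single reaction energy the median shift is 0.6 kcal/mol, above the difference's 0.4 kcal/mol yet under two times that; what is measured is the change of level, not the error of either level.

Held against that rule, this pair's difference changes by 0.6 kcal/mol, within the rule's 0.7 kcal/mol; the ranking is the same both times: the ethoxy member lies lower at B3LYP-D3(BJ)/def2-SVP and at B3LYP-D3(BJ)/def2-TZVP.

How often such an estimate holds was counted on some computed cases of the class; for further cases it may hold less often.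

The reaction energies are better taken from ωB97M-V/def2-TZVP, which on the same geometries gives +19.8 kcal/mol for the 4-fluorophenyl member and +5.5 kcal/mol for the ethoxy member. In electronic energy the step for the ethoxy member is therefore uphill, not downhill.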